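Start with the groups on the reacting atoms, and read them straight off the drawing: `c1ccc([C:1]#[N+:5][CH2-:8])cc1.Fc1cccc([C:2]#[CH:7])c1>>Fc1cccc([C:2]2=[CH:7][CH2:8][N:5]=[C:1]2c2ccccc2)c1`. What does C1 carry? A phenyl ring, and its other neighbour is N5, joined to it by a triple bond as drawn. N5 bears the formal positive charge and has C8 as its other neighbour. C8 is a methylene end with two hydrogens and the formal negative charge. That is the ylide, `[CH2-:8][N+:5]#[C:1]c1ccccc1`. Now the other molecule, `[CH:7]#[C:2]c1cccc(F)c1`. What do you see there? A terminal alkyne: C7 carries one hydrogen, and C2 carries a benzene ring with a fluorine atom meta to the alkyne. So C1 and C2 each bear an aryl group, while C8 and C7 bear hydrogens alone.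

As drawn, from left to right, this step is a 1,3-dipolar cycloaddition of a nitrile ylide to an alkyne.

What changes, then? Two bonds form, C1-C2 and C8-C7, and nothing breaks as drawn. Which atoms meet? C1, the carbon with the phenyl ring, meets C2, the alkyne carbon with the fluorinated ring. C8, the methylene end, meets C7, the alkyne carbon with the hydrogen. N5 already links C1 and C8, so a ring closes. Count its atoms and you have C1, C2, C7, C8 and N5, five in all, in the product `Fc1cccc(C2=CCN=C2c2ccccc2)c1`.

Now walk around that ring. C2-C7, a triple bond in the alkyne, is a double bond in the product, and so is C1-N5, drawn as a triple bond in the ylide. C8-N5 is drawn as a single bond on both sides. Where have the groups ended up? The phenyl ring sits on C1 and the fluorinated ring on C2, so the two aryl groups stand on neighbouring ring atoms. C7 keeps its hydrogen. C8 is a methylene group with two hydrogens, between C7 and N5. N5 carries neither a hydrogen nor any other group, and the formal charges of the ylide are gone from the drawn product.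

How far a bond has come means the share that it has made of its change in Wiberg bond order between the path's two ends; energies are electronic, at B3LYP-D3(BJ)/def2-SVP, in the gas phase, counted from the complex of the two partners. The barrier comes to 11.4 kcal/mol, the reaction energy to -82.4 kcal/mol. The saddle point in numbers: C1-C2 2.60 Å (bond order 0.12) and C8-C7 2.38 Å (bond order 0.25). There the two forming bonds have come 18% of their way on the mean; in its class, 69 steps computed alike, the median is 17% and eight of ten lie between 15% and 20%: this step lies inside that span. Cut in two at their median reaction energy, -89.7 kcal/mol, these steps part so: the more downhill half has its saddle points at a median of 16%, the other half at 19%: in this class the bonds have come less far at the saddle points of the more downhill steps; this step is of the less downhill half. Its class beside two others computed alike, in the order of their median reaction energies; each gives that median and the median of how far the bonds have come at the saddle points: this step's class, 69 steps: -89.7 kcal/mol, 17%; a rearrangement of an isocyanide to a nitrile, 195 steps: -19.3 kcal/mol, 61%; a loss of carbon dioxide from a 1,3,4-oxadiazol-2(3H)-one to a nitrile imine, 89 steps: +38.3 kcal/mol, 70%. A next step of this step's class has 3 points to allow for around the class's median: eight of ten or more of its steps keep within that; less far the more downhill that next step is.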